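`C[CH:7]=[N+:9]=[N-:6].CN(C)[CH:3]=[CH2:5]`

Five atoms make up the ring in which the bonds change at the saddle point: C7, N9 and N6 of the diazo compound `C[CH:7]=[N+:9]=[N-:6]`, and C3 and C5 of the enamine `CN(C)[CH:3]=[CH2:5]`. In the diazo compound C7 carries a methyl group and a hydrogen, N9 bears the formal positive charge and the terminal N6 the formal negative one. In the enamine C3 holds the dimethylamino group and C5 is the methylene end. Two bonds form: C7-C3 is a new bond between the two substituted carbons, and N6-C5 is a new bond from the terminal nitrogen to the methylene end. As drawn, C7-N9 drops to a single bond and C3-C5 drops to a single bond. The formal charges are gone in the product `CN(C)[C@H:3]1[C@H:7](C)[N:9]=[N:6][CH2:5]1`, where the methyl group and the dimethylamino group stand on neighbouring carbons.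

Two questions remain open once the structures are read. How high is the saddle point above the two molecules, and what does the ring closure return? A further question belongs to the method: how does each number depend on the level at which it is evaluated? A convention comes before the energies: what follows is electronic energy at B3LYP-D3(BJ)/def2-SVP in the gas phase wherever nothing else is named, with each barrier counted from the separated molecules. The saddle point and the minima on both sides were optimised at that level, and every other level is a single point on those structures. The geometry's own level yields a barrier of 16.6 kcal/mol in electronic energy above the separated molecules at B3LYP-D3(BJ)/def2-SVP in the gas phase. For the ring closure the same level has a reaction energy of -27.9 kcal/mol in electronic energy between the separate, relaxed molecules of the two sides at B3LYP-D3(BJ)/def2-SVP in the gas phase.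

With the dispersion term left out, the calculation finds a barrier of 24.5 kcal/mol in electronic energy above the separated molecules at B3LYP/def2-SVP//B3LYP-D3(BJ)/def2-SVP in the gas phase. As for that term, at B3LYP-D3(BJ)/def2-SVP, in electronic energy, the D3(BJ) dispersion term lowers the barrier, counted from the separated molecules, by 7.9 kcal/mol. Next comes the other basis set, with a barrier of 18.6 kcal/mol in electronic energy above the separated molecules at B3LYP-D3(BJ)/def2-TZVP//B3LYP-D3(BJ)/def2-SVP in the gas phase. In the shift, set against B3LYP-D3(BJ)/def2-SVP, B3LYP-D3(BJ)/def2-TZVP//B3LYP-D3(BJ)/def2-SVP raises the barrier, counted from the separated molecules, by 2.1 kcal/mol, both in electronic energy in the gas phase. The reaction energy there is a reaction energy of -24.3 kcal/mol in electronic energy between the separate, relaxed molecules of the two sides at B3LYP-D3(BJ)/def2-TZVP//B3LYP-D3(BJ)/def2-SVP in the gas phase. The next level in the series returns a barrier of 21.4 kcal/mol in electronic energy above the separated molecules at M06-2X/def2-TZVP//B3LYP-D3(BJ)/def2-SVP in the gas phase. Here set against B3LYP-D3(BJ)/def2-SVP, M06-2X/def2-TZVP//B3LYP-D3(BJ)/def2-SVP raises the barrier, counted from the separated molecules, by 4.9 kcal/mol, both in electronic energy in the gas phase. The cycloaddition comes with a reaction energy of -31.6 kcal/mol in electronic energy between the separate, relaxed molecules of the two sides at M06-2X/def2-TZVP//B3LYP-D3(BJ)/def2-SVP in the gas phase. One level is left, with a barrier of 20.0 kcal/mol in electronic energy above the separated molecules at ωB97M-V/def2-TZVP//B3LYP-D3(BJ)/def2-SVP in the gas phase. For this one, set against B3LYP-D3(BJ)/def2-SVP, ωB97M-V/def2-TZVP//B3LYP-D3(BJ)/def2-SVP raises the barrier, counted from the separated molecules, by 3.4 kcal/mol, both in electronic energy in the gas phase. Its value for the ring closure is a reaction energy of -35.4 kcal/mol in electronic energy between the separate, relaxed molecules of the two sides at ωB97M-V/def2-TZVP//B3LYP-D3(BJ)/def2-SVP in the gas phase.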